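I look at `Fc1ccc(/[CH:2]=[CH:1]/[CH2:8][O:4][CH:5]=[CH2:6])cc1` and read off what sits where. C2 bears the fluorophenyl ring and is double-bonded to C1. C1 is joined to the methylene C8, and C8 hangs on O4. O4 carries a vinyl group, C5 and its terminal C6. The target is `Fc1ccc([C@@H:2]([CH2:6][CH:5]=[O:4])[CH:1]=[CH2:8])cc1`. So C6-C2 forms and O4-C8 breaks. C5-O4 rises to a double bond, and so does C8-C1. C6-C5 drops to a single bond, and so does C1-C2. The reacting atoms make a ring of six atoms at the transition state, in the chair shape.

What would one expect from the drawing alone? The forecaster reasoned that the aryl ring on C2 could spread out the character building at the bond-forming end, which should ease the climb. It thought that attack at an aryl-bearing carbon and the fading of styrene conjugation would cost about as much. The forecaster concluded that the barrier should lie near that of a plain allyl vinyl ether. For the reaction energy, the forecaster reasoned that the new carbonyl double bond should pay well. It expected the lost conjugation and the terminal alkene to trim that payoff.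

Now I need energies, and I fix the convention: energies are given in electronic energy at ωB97M-V/def2-TZVP//B3LYP-D3(BJ)/def2-SVP in the gas phase, unless something else is named, and a barrier is counted from the reactant at its lowest located minimum. The saddle point stands at a 33.4 kcal/mol barrier in electronic energy above the reactant at its lowest located minimum at ωB97M-V/def2-TZVP//B3LYP-D3(BJ)/def2-SVP in the gas phase. On the height: the blind forecast of 29.0 kcal/mol for the barrier in electronic energy above the reactant at its lowest located minimum at ωB97M-V/def2-TZVP//B3LYP-D3(BJ)/def2-SVP in the gas phase was 4.4 kcal/mol too low. The two sides differ by a reaction energy of -14.4 kcal/mol in electronic energy between the separate, relaxed molecules of the two sides at ωB97M-V/def2-TZVP//B3LYP-D3(BJ)/def2-SVP in the gas phase. The blind forecast of -14.0 kcal/mol for the reaction energy in electronic energy between the separate, relaxed molecules of the two sides at ωB97M-V/def2-TZVP//B3LYP-D3(BJ)/def2-SVP in the gas phase was 0.4 kcal/mol too high, which counts as a hit.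

I change the kind of energy next. With the vibrations' ground level counted, going from electronic energy to electronic energy with zero-point energy at B3LYP-D3(BJ)/def2-SVP in the gas phase lowers the barrier, counted from the reactant at its lowest located minimum, by 1.5 kcal/mol. One step on, going from electronic energy to enthalpy at B3LYP-D3(BJ)/def2-SVP in the gas phase lowers the barrier, counted from the reactant at its lowest located minimum, by 1.9 kcal/mol. Then I reach a 33.1 kcal/mol barrier in free energy (harmonic, 1 atm) above the reactant at its lowest located minimum at ωB97M-V/def2-TZVP//B3LYP-D3(BJ)/def2-SVP in the gas phase. The treatment after Grimme lets each vibration's entropy lie between that of a harmonic oscillator and that of a free rotor, closer to the rotor the softer the vibration, while zero-point energy and enthalpy stay harmonic. It leads to a 32.6 kcal/mol barrier in free energy (low modes after Grimme, 1 atm) above the reactant at its lowest located minimum at ωB97M-V/def2-TZVP//B3LYP-D3(BJ)/def2-SVP in the gas phase. The other standard state leaves me with a 32.6 kcal/mol barrier in free energy (low modes after Grimme, 1 M) above the reactant at its lowest located minimum at ωB97M-V/def2-TZVP//B3LYP-D3(BJ)/def2-SVP in the gas phase.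

I keep the geometries and swap the level: with the saddle point and the minima on both sides kept as optimised at B3LYP-D3(BJ)/def2-SVP, the barrier in electronic energy above the reactant at its lowest located minimum in the gas phase comes to 28.2 kcal/mol at B3LYP-D3(BJ)/def2-SVP, 25.9 kcal/mol at B3LYP-D3(BJ)/def2-TZVP, 31.6 kcal/mol at PBE0-D3(BJ)/def2-SVP, 29.6 kcal/mol at PBE0-D3(BJ)/def2-TZVP and 33.4 kcal/mol at ωB97M-V/def2-TZVP. For the basis alone, set against B3LYP-D3(BJ)/def2-SVP, B3LYP-D3(BJ)/def2-TZVP//B3LYP-D3(BJ)/def2-SVP lowers the barrier, counted from the reactant at its lowest located minimum, by 2.3 kcal/mol, both in electronic energy in the gas phase. For the functional alone, set against B3LYP-D3(BJ)/def2-SVP, PBE0-D3(BJ)/def2-SVP//B3LYP-D3(BJ)/def2-SVP raises the barrier, counted from the reactant at its lowest located minimum, by 3.4 kcal/mol, both in electronic energy in the gas phase. With both swapped, set against B3LYP-D3(BJ)/def2-SVP, PBE0-D3(BJ)/def2-TZVP//B3LYP-D3(BJ)/def2-SVP raises the barrier, counted from the reactant at its lowest located minimum, by 1.4 kcal/mol, both in electronic energy in the gas phase.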